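Bonds to make and break: across `CC(=O)Oc1cccc[c:2]1[O:1]/[C:5](C)=[N:6]/C>>CC(=O)Oc1cccc[c:2]1[N:6](C)[C:5](C)=[O:1]`, C2-N6 forms and C2-O1 breaks. As drawn, from left to right, this step is a Chapman rearrangement. The molecule on the left is an aryl imidate, built on a benzene ring: ring carbon C2 carries O1, and O1 links on to C5. C5 bears a methyl group and a double bond to N6, and N6 bears a methyl group of its own. On the ring carbon next to C2 sits an acetate ester, attached through its single-bonded oxygen. The molecule on the right is a tertiary amide: C2 now carries N6, which is the amide nitrogen with its methyl group, and C5 is the carbonyl carbon of an acetyl group on that nitrogen, with O1 as its carbonyl oxygen. O1-C5 rises to a double bond. C5-N6 drops to a single bond. O1, C5 and N6 make up a chain of three atoms on both sides, with C5 in the middle; C2 is attached to the oxygen end of that chain on the left and to the nitrogen end on the right. One molecule stands on each side, the two have the same atoms, and neither carries a formal charge. The class is one in which one molecule becomes another; the two reaction energies told here are taken between the reactant and the product, each at its lowest located minimum, as the product side's energy less the reactant side's; the geometries, the harmonic frequencies and the energies all come from one level, B3LYP-D3(BJ)/def2-SVP in the gas phase; free energies are for ideal gases at 298.15 K, each species at 1 atm. This step has an electronic reaction energy of -23.6 kcal/mol; in free energy it stands at -21.7 kcal/mol: a correction of +1.9 kcal/mol. The number of molecules stays the same, so translation and nearly all rotation carry over: the entropy term alone comes to +1.2 kcal/mol; the remaining +0.7 kcal/mol of the correction comes from zero-point energy and thermal enthalpy. Over all 14,077 computed steps in which one molecule becomes another, whatever their class, none larger than 26 non-hydrogen atoms, the correction has a median of 0.0 kcal/mol, and four in five lie between -1.7 kcal/mol and +2.8 kcal/mol; without a class to go by, the estimate is the electronic reaction energy itself, give or take 2.8 kcal/mol. Within the class, over 151 counted steps, the correction has its median at +1.0 kcal/mol; +0.4 kcal/mol to +1.9 kcal/mol holds four of five; this step's own correction lies at the upper end of that range. For a further step of the class: add 1.0 kcal/mol to its electronic reaction energy to obtain the one in free energy; margin 0.9 kcal/mol (how far that range reaches from its median); a margin here is on the correction alone, not on the reaction energy's own accuracy. Worked on this step, the rule by the count of molecules keeps -23.6 kcal/mol; computed: -21.7 kcal/mol; 1.9 kcal/mol apart, inside the count's margin of 2.8 kcal/mol. Worked with the class's median, -23.6 kcal/mol plus 1.0 kcal/mol comes to -22.6 kcal/mol, 0.9 kcal/mol from the computed -21.7 kcal/mol, inside the class's margin of 0.9 kcal/mol; here the class's rule comes nearer.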